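`C[N+:7]([B-:4](F)(F)[CH2:2][C:5](c1ccco1)=[CH2:1])=[CH2:8]`

Begin with a ring of six atoms, and walk round it with me: C1, C5, C2, B4, N7, C8, and back to C1. The bond that forms and the bond that breaks both belong to that ring, so keep those six labels in front of you. Here is the reaction as drawn: `C[N+:7]([B-:4](F)(F)[CH2:2][C:5](c1ccco1)=[CH2:1])=[CH2:8]>>C[N:7]([B:4](F)F)[CH2:8][CH2:1][C:5](c1ccco1)=[CH2:2]`. The step drawn here, read from left to right, is a transfer of the allyl group from boron to the imine carbon within the adduct of an allylborane with an imine, over a ring of six, giving an aminoborane.

What can you read off the drawing? On the left, the boron B4 carries two fluorines, the methylene carbon C2 and the nitrogen N7. B4 bears a formal negative charge and N7 a formal positive one. N7 also holds a methyl group and a double bond to the methylene end C8. From C2 you reach C5, which carries the furan ring and a double bond to the methylene end C1. Now compare the right side. C1 and C8 are joined, and C2 has left boron. So C1-C8 forms and C2-B4 breaks. What about the double bonds? C5-C2 rises to a double bond, C1-C5 drops to a single bond, and N7-C8 drops to a single bond. Both formal charges are gone on the right, where B4 has three neighbours: two fluorines and N7.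

You have the atoms; now you need the path, and two conventions come with it. Unless the sentence names something else, read every energy as electronic energy at B3LYP-D3(BJ)/def2-SVP in the gas phase and every barrier as measured from the minimum at the reactant end of the path. For the bonds, by bond order is meant the Wiberg bond order in the IAO basis.

Put your finger on C1-C8 and C2-B4. 2% into the stretch of the path in which the bonds change, the electronic energy at B3LYP-D3(BJ)/def2-SVP in the gas phase stands at 0.9 kcal/mol above the minimum at the reactant end of the path; C1-C8 is 2.66 Å long (bond order 0.11), C2-B4 is 1.66 Å long (0.81).

Where does the transition state lie? The transition state comes at 34% of the stretch of the path in which the bonds change. In the calculation, C1, C5, C2, B4, N7 and C8 lie there roughly as in the chair form of cyclohexane, not as in its boat form.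

How high is that saddle point? The climb comes out as a 3.3 kcal/mol barrier in electronic energy above the minimum at the reactant end of the path at B3LYP-D3(BJ)/def2-SVP in the gas phase. Beside it, the calculation has a 7.0 kcal/mol barrier in electronic energy above the minimum at the reactant end of the path at ωB97M-V/def2-TZVP//B3LYP-D3(BJ)/def2-SVP in the gas phase.

Do C1-C8 and C2-B4 change together, or one after the other? Along the path C2-B4 lags behind C1-C8. C1-C8 reaches half of its change at 40% of the stretch of the path in which the bonds change, while C2-B4 reaches half of its change at 61% of that stretch. The path runs in one stage.

Then return to the same two labels, C1-C8 and C2-B4. How do they stand on the other side of the saddle point? 75% into the stretch of the path in which the bonds change, the electronic energy at B3LYP-D3(BJ)/def2-SVP in the gas phase stands at 11.3 kcal/mol below the minimum at the reactant end of the path; C1-C8 is 1.59 Å long (bond order 0.93), C2-B4 is 2.14 Å long (0.23). The point at 75% of that stretch is not the path's end: its energy stands 11.2 kcal/mol above the minimum at the product end of the path. The step has a reaction energy of -22.5 kcal/mol in electronic energy between the minima at the two ends of the path at B3LYP-D3(BJ)/def2-SVP in the gas phase.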